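Change one group on a diene: what else at the transition state changes along with the barrier? You will work through that today with four reactions of one kind. Start with the drawing. Here is one of the four, the methoxymethyl member, with its reacting atoms numbered: `COC/[CH:1]=[CH:4]/[CH:8]=[CH:2]/C.FC[CH:6]=[O:7]>>COC[C@@H:1]1[CH:4]=[CH:8][C@H:2](C)[O:7][C@H:6]1CF`.

Read it from left to right. The diene is a chain of four carbons in the order C1, C4, C8, C2, with double bonds at both ends of that chain. The aldehyde brings carbon C6, doubly bonded to oxygen O7, and a fluoromethyl group on C6. What has to happen? C1-C6 forms and C2-O7 forms. As drawn, C4-C8 rises to a double bond, C1-C4 and C8-C2 each drop to a single bond, and C6-O7 drops to a single bond. Now count the reacting atoms: C1, C4, C8, C2, O7 and C6. At the transition state of every member they form a ring of six atoms. All four members share this much.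

What differs between them? One thing: the group on C1. The methyl group on C2 and the aldehyde stay as they are. Here are the other three dienes: the chloro member `C/[CH:2]=[CH:8]/[CH:4]=[CH:1]/Cl`, the acetoxy member `C/[CH:2]=[CH:8]/[CH:4]=[CH:1]/OC(C)=O` and the methoxy member `C/[CH:2]=[CH:8]/[CH:4]=[CH:1]/OC`. Where does the change sit? Directly on a reacting atom. C1 is the carbon that takes up the new bond to C6, and it stands at the opposite end of the diene from C2.

How can you sort the four from the drawing? Look at the atom joined to C1. In the methoxy member and the acetoxy member that atom is an oxygen, which carries a methyl group in one and a carbonyl carbon in the other. In the chloro member it is a chlorine. In the methoxymethyl member it is a carbon: a methylene stands between C1 and the oxygen. That gives oxygen in two members, chlorine in one and carbon in one.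

Two questions are now open. How high is each barrier? And what else changes from member to member alongside it?

Time for energies. Here the level is ωB97M-V/def2-TZVP//B3LYP-D3(BJ)/def2-SVP in the gas phase, energies are told in electronic energy and a barrier is measured from the separated molecules, save where something else is named. The members are compared by their exo transition states, and the endo ones are left out. In rising order of the barrier in electronic energy above the separated molecules at ωB97M-V/def2-TZVP//B3LYP-D3(BJ)/def2-SVP in the gas phase: the chloro member, 21.0 kcal/mol, and the acetoxy member, 21.2 kcal/mol, about the same; the methoxymethyl member, 22.8 kcal/mol; the methoxy member, 25.8 kcal/mol. Across the four dienes the calculation finds a range of 4.8 kcal/mol between the lowest and the highest value of the barrier in electronic energy above the separated molecules at ωB97M-V/def2-TZVP//B3LYP-D3(BJ)/def2-SVP in the gas phase in the series.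

Keep that line of barriers in mind, and take the other quantities one at a time. Begin with the reaction energy. Does it change from member to member along with the barrier? You need four values here. The methoxymethyl group brings a reaction energy for the methoxymethyl member of -30.1 kcal/mol in electronic energy between the separate, relaxed molecules of the two sides at ωB97M-V/def2-TZVP//B3LYP-D3(BJ)/def2-SVP in the gas phase. With the chlorine on C1 you get a reaction energy for the chloro member of -30.7 kcal/mol in electronic energy between the separate, relaxed molecules of the two sides at ωB97M-V/def2-TZVP//B3LYP-D3(BJ)/def2-SVP in the gas phase. The acetoxy group comes with a reaction energy for the acetoxy member of -29.3 kcal/mol in electronic energy between the separate, relaxed molecules of the two sides at ωB97M-V/def2-TZVP//B3LYP-D3(BJ)/def2-SVP in the gas phase. For the methoxy group the value is a reaction energy for the methoxy member of -25.6 kcal/mol in electronic energy between the separate, relaxed molecules of the two sides at ωB97M-V/def2-TZVP//B3LYP-D3(BJ)/def2-SVP in the gas phase.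

Next, go to the saddle point itself. One convention comes in here, for all that is left: bond orders are Wiberg bond orders in the IAO basis and charges are IAO charges, at B3LYP-D3(BJ)/def2-SVP. Where on the path does the saddle point stand? The transition state is central in all four members.

How long is C2-O7 there? In rising order of the length of C2-O7 at the transition state: the methoxy member, 1.98 Å; the methoxymethyl member, 2.02 Å, and the chloro member, 2.03 Å, and the acetoxy member, 2.04 Å, about the same. And C1-C6, the bond at the carbon that carries the group? The calculation has C1-C6 measuring 2.09 Å at the transition state of the methoxymethyl member and C1-C6 measuring 2.08 Å at the transition state of the chloro member. The two groups joined to C1 through oxygen come with C1-C6 measuring 2.05 Å at the transition state of the acetoxy member and C1-C6 measuring 2.08 Å at the transition state of the methoxy member.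

Now the charge on C1, the atom where the members differ. In rising order of the charge on C1 at the transition state: the chloro member, -0.17 e, and the methoxymethyl member, -0.17 e, about the same; the acetoxy member, 0.03 e, and the methoxy member, 0.05 e, about the same. Does the charge on C1 at the transition state go along with the barrier? Among the four members, in two of the three pairs that differ in both, the lower barrier in electronic energy above the separated molecules at ωB97M-V/def2-TZVP//B3LYP-D3(BJ)/def2-SVP in the gas phase goes with the more negative charge on C1 at the transition state, in the other one with the more positive: the two do not go one way together; in two further pairs the barrier differs though that charge does not.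

Turn to the aldehyde, and to O7, the atom that takes up the new bond to C2. On that oxygen you meet -0.46 e on O7 at the transition state of the methoxymethyl member and -0.44 e on O7 at the transition state of the chloro member. The two groups joined through oxygen give -0.47 e on O7 at the transition state of the acetoxy member and -0.44 e on O7 at the transition state of the methoxy member. What about the carbon of the same carbonyl? For the methoxymethyl and chloro dienes, C6 holds 0.14 e on C6 at the transition state of the methoxymethyl member and 0.14 e on C6 at the transition state of the chloro member. The remaining two dienes have 0.14 e on C6 at the transition state of the acetoxy member and 0.12 e on C6 at the transition state of the methoxy member.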